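Notes to self on a methyl shift in a five-membered ring. What the forecaster could see: the two drawn structures, the list of bonds that change, the level and the medium. What it could not see: any number from the calculation.

The structures as drawn. The reactant is `C[C:8]1([CH3:9])N[CH:4]=[C:2](O)[NH:6]1`, a neutral ring in which C8 carries two methyl groups, one of them C9. The product is `C[C-:8]1N[C@@H:4]([CH3:9])[C:2](O)=[NH+:6]1`. Set side by side, C8-C9 breaks and C9-C4 forms. In the reactant C2 and C4 share a double bond and C2 carries the hydroxyl group; in the product the drawn double bond sits between C2 and N6, with a formal positive charge on N6 and a formal negative charge on C8. C8 and C4 are both bonded to the unlabelled ring nitrogen, so C9, C8, that nitrogen and C4 make up the ring of four atoms at the saddle point.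

The forecast, retold. The forecaster pictured the methyl group as a bridge between its two carbon partners at the transition state. It reasoned that a saturated migrating carbon has nothing to bind both partners at once, so the shift should be costly. The forecaster argued that the charge-separated product would lie high above the reactant in a medium that stabilises neither charge. The forecaster concluded that the transition state would have to build up much of that charge separation and would therefore be late. It expected the breaking bond to be close to gone and the forming bond to be only partly made, and both should be stretched to bridging lengths. The barrier was expected to exceed what ordinary sigmatropic shifts need.

Now the calculation, geometry first. The saddle point shows lengths of 2.23 Å for C9-C4 and 2.50 Å for C8-C9 at the transition state. For what comes next: by bond order is meant the Wiberg bond order in the IAO basis, by charge the IAO charge, at B3LYP-D3(BJ)/def2-SVP on the data set's geometries. On how far each bond has changed: C9-C4 stands at 42% of its change in bond order at the transition state, and C8-C9 stands at 64% of its change in bond order. The calculation gives a C9-C4 bond order of 0.41 and a C8-C9 bond order of 0.36. For the pair: on average the two forming and breaking bonds stand at 53% of their change in bond order. The ring bonds beside them show a C8-N6 bond order of 1.19 and a C2-C4 bond order of 1.39. For the migrating carbon the calculation gives a charge of -0.51 e on C9, and for its two partners a charge of 0.12 e on C8 and a charge of -0.10 e on C4.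

Then the energies, with the convention stated once: unless something else is named, an energy here is an electronic energy at B3LYP-D3/TZVP in the gas phase, and a barrier is counted from the reactant as the data set optimised it on its own. Bond orders and charges are ours, at B3LYP-D3(BJ)/def2-SVP on the geometries of the RGD1 data set; the energies are that set's own, at B3LYP-D3/TZVP; the set assigned the saddle point to this reaction with a trained classifier, and it reports no path followed from it at a DFT level. The calculation gives a barrier in electronic energy at B3LYP-D3/TZVP in the gas phase (above the reactant as the data set optimised it on its own) that comes to 80.4 kcal/mol. Between the two sides it gives a reaction energy of 29.8 kcal/mol in electronic energy at B3LYP-D3/TZVP in the gas phase (between the molecules of the two sides, each as the data set optimised it on its own). For the way back it gives a reverse barrier in electronic energy at B3LYP-D3/TZVP in the gas phase (above the product as the data set optimised it on its own) that comes to 50.7 kcal/mol.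

The verdicts, item by item. On the barrier: the blind forecast of 82.0 kcal/mol for the barrier in electronic energy at B3LYP-D3/TZVP in the gas phase (above the reactant as the data set optimised it on its own) lies 1.6 kcal/mol over the calculated value and counts as a hit. On the forming bond: the blind forecast of 2.15 Å for C9-C4 at the transition state is 0.08 Å shorter than the calculated value and counts as a hit. On the breaking bond: the forecast of 2.25 Å for C8-C9 is 0.25 Å shorter than the calculated value. On the position of the transition state: the blind forecast that the transition state would be late does not hold: this is a central transition state.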